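`FC(F)(F)[C:8]#[CH:9].C1CO[BH:5]O1>>FC(F)(F)/[CH:8]=[CH:9]/[B:5]1OCCO1`

`Cl[C:8]#[CH:9].C1CO[BH:5]O1>>Cl/[CH:8]=[CH:9]/[B:5]1OCCO1`

Taken from left to right as drawn, the one reaction is a hydroboration of an alkyne by a free monomeric borane, boron and hydrogen adding to one side over four centres and so is the other.

The single change between the two drawings is the group on C8: a trifluoromethyl group in the trifluoromethyl member, a chlorine atom in the chloro member. On the left-hand side of each reaction stand two separate molecules. One is the alkyne, with C8 triply bonded to C9 and a hydrogen on C9 at the end of the chain. The other is the borane, where B5 carries H5 and belongs to a five-membered ring with two oxygens and two carbons. On the right-hand side stands a single molecule, an alkene that carries the boron ring. In both members, C9-B5 and C8-H5 are new bonds and B5-H5 is lost. C9-C8 is drawn triple on the left-hand side and double on the right-hand side. The changed group is bonded directly to C8 on both sides, so it stands on an atom whose bonds change, and C9 is the next atom along. On the right-hand side, H5 shares C8 with the changed group, and B5 is attached to the neighbouring C9.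

The four numbers rest on the structures optimised at B3LYP-D3(BJ)/def2-SVP, on which the harmonic frequencies are computed at the same level; two reaction energies within 1.0 kcal/mol of each other are too close to call; otherwise the more negative one is named as the lower; one definition serves both members: right-hand side less left-hand side, taken between the separate, relaxed molecules of the two sides; the reaction energies compared come from the single level B3LYP-D3(BJ)/def2-SVP, for the gas phase; each free energy is that of ideal gases at 1 atm and 298.15 K; where two molecules become one, the free motion of two is traded for vibration in one, and the entropy so lost puts the reaction energy in free energy above the electronic one.

In electronic energy the trifluoromethyl member shows a reaction energy of -60.8 kcal/mol, the chloro member one of -62.5 kcal/mol; the difference comes to 1.7 kcal/mol, and the lower value belongs to the chloro member.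

The trifluoromethyl member has a reaction energy of -46.5 kcal/mol in free energy, the chloro member one of -49.4 kcal/mol: the chloro member is lower in reaction energy by 2.9 kcal/mol.

On paper, the chloro member's reaction forwards and the trifluoromethyl member's backwards add up to an exchange, whose energy is the chloro member's reaction energy less the trifluoromethyl member's.

Between electronic energy and free energy the shifts in reaction energy are +14.3 kcal/mol for the trifluoromethyl member, +13.1 kcal/mol for the chloro member; the difference reads -1.7 kcal/mol in electronic energy and -2.9 kcal/mol in free energy and so changes by 1.2 kcal/mol.

From 50 reactions of this class 75 pairs were formed and counted: a pair's difference changes by a median of 0.5 kcal/mol, against 15.7 kcal/mol for a reaction energy alone, both as sizes; in eight pairs out of ten the change is 0.8 kcal/mol or less; ranking is possible in electronic energy for 50 pairs: in free energy the ranking comes out the same in 47, opposite in none, too close to call in 3; that count includes this pair.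

In the case of one more pair from this class, the difference in electronic energy is kept as the estimate in free energy, with 0.8 kcal/mol either way covering eight cases out of ten; in 47 of the 50 ranked pairs the lower member stays the same; for a single reaction energy the median shift is 15.7 kcal/mol, two times the difference's 0.5 kcal/mol or more; the accuracy of the harmonic treatment is not what these counts test.

Carried over unchanged, this pair's difference would be off by 1.2 kcal/mol, outside the 0.8 kcal/mol allowed; the chloro member stays the lower member, in electronic energy and in free energy.

How often such an estimate holds was counted on some computed cases of the class; for further cases it may hold less often.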